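Student: How high is the barrier for losing dihydrogen from this enediamine, and how far could one have told that from the drawing alone?

Let us begin with what the forecaster had in hand. It saw the reactant `N/C=C(/N)N(N)O`, the two products, the list of bonds that change, and the level and medium of the calculation to come. It saw no energy, no length and no geometry of the saddle point. With labels the step reads `NN(O)/[C:6](=[CH:7]\[NH2:3])[NH2:8]>>[H][H].[H]/[N:8]=[C:6](\N(N)O)[C-:7]=[NH2+:3]`.

The drawing already says a good deal. C6 and C7 are joined by a double bond. C7 carries the hydrogen H7 and the amino nitrogen N3. C6 carries the amino nitrogen N8, which holds H8, and also the nitrogen that bears the hydroxy and amino groups. In the step C7-H7 breaks, N8-H8 breaks, and H8-H7 forms. The reacting atoms H8, N8, C6, C7 and H7 make up a ring of five atoms at the transition state. On the product side C7 is drawn with a negative formal charge and N3 with a positive one, N3-C7 has risen to a double bond, C6-C7 has dropped to a single bond, and N8 is drawn doubly bonded to C6.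

Now the forecast. The forecaster reasoned that both hydrogens leave as one closed-shell molecule while the remaining fragment must reorganise its pi system. It thought the product, with an electron pair left on carbon next to the amino group, would lie high in energy. The forecaster judged the substituent on C6 to be mainly a spectator that would do nothing for the intrinsic cost. The barrier should therefore come near the cost of breaking a carbon-hydrogen bond, with only partial repayment expected from the new bond between the hydrogens. From so costly a product the forecaster concluded that the transition state would be late. The bond from carbon to hydrogen was expected to be stretched a long way. The forecaster thought the bond from nitrogen to hydrogen weaker and more polarised, and it expected that bond to be stretched by a smaller amount.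

We turn to the geometry. For the carbon end the calculation gives C7-H7 measuring 1.10 Å at the reactant end of the path and C7-H7 measuring 1.53 Å at the transition state. On this length, the forecast of 1.50 Å for C7-H7 came out 0.03 Å too short, which counts as a hit. For the nitrogen end the calculation gives N8-H8 measuring 1.02 Å at the reactant end of the path and N8-H8 measuring 1.56 Å at the transition state. On this length, the forecast of 1.35 Å for N8-H8 came out 0.21 Å too short. The calculation also finds H8-H7 measuring 0.91 Å, beside H8-H7 measuring 0.77 Å at the product end of the path.

Lengths are one way of asking how far a bond has come, and bond orders are another. A word on definitions: the charges are IAO charges and the bond orders are of Wiberg's kind, in the IAO basis, at B3LYP-D3(BJ)/def2-SVP. By that count, C7-H7 has covered 62% of the way to its product bond order at the transition state, and N8-H8 has covered 73% of the way to its product bond order. For the new bond, H8-H7 has covered 54% of the way to its product bond order. Over all of them, the three forming and breaking bonds have made 63% of their change in bond order on average. On the place of the saddle point along the path, the blind forecast that the transition state would be late holds: the saddle point is late.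

The motion across the saddle point can be asked about too. The calculation gives a single imaginary frequency of 985i cm-1. Within that mode, of the stretching of the three forming and breaking bonds in the imaginary mode, N8-H8 makes up 49%.

What remains is the energy. As a convention, energies are given in electronic energy at ωB97M-V/def2-TZVP//B3LYP-D3(BJ)/def2-SVP in the gas phase, unless something else is named, and a barrier is counted from the minimum at the reactant end of the path. For the step as a whole the calculation gives a reaction energy in electronic energy between the minima at the two ends of the path at ωB97M-V/def2-TZVP//B3LYP-D3(BJ)/def2-SVP in the gas phase that comes to 53.9 kcal/mol. Two other functionals were tried on the same structures. One gives a barrier of 74.5 kcal/mol in electronic energy above the minimum at the reactant end of the path at B3LYP-D3(BJ)/def2-SVP in the gas phase. The other gives a barrier of 82.3 kcal/mol in electronic energy above the minimum at the reactant end of the path at M06-2X/def2-TZVP//B3LYP-D3(BJ)/def2-SVP in the gas phase. The reference calculation gives a barrier of 79.9 kcal/mol in electronic energy above the minimum at the reactant end of the path at ωB97M-V/def2-TZVP//B3LYP-D3(BJ)/def2-SVP in the gas phase. On the barrier, the blind forecast of 80.0 kcal/mol for the barrier in electronic energy above the minimum at the reactant end of the path at ωB97M-V/def2-TZVP//B3LYP-D3(BJ)/def2-SVP in the gas phase came out 0.1 kcal/mol too high, which counts as a hit.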